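Student: How high is the barrier for turning this cyclobutanone into the cyclohexenone, and what does its transition state look like?

Let us begin with what the forecaster could see, and what not. It had the two drawn structures, `C/[CH:9]=[CH:3]/[CH:1]1CC[C:5]1=O` and `C[CH:9]1[C:5](=O)CC[CH:1]=[CH:3]1`, the list of bonds that change, and the method. It saw no number from the calculation. The drawings already say a good deal. In the reactant the carbonyl carbon C5 sits in a four-membered ring next to C1, and C1 carries a propenyl group whose alkene carbons are C3 and C9. C9 also bears the methyl group. On the way to the product C5-C1 breaks and C9-C5 forms. The product is a six-membered ring that holds the carbonyl group and a double bond between C1 and C3.

Now the reasoning toward the guesses. The forecaster reasoned that opening the small ring should help the reaction along and bring the barrier down. It thought that the oxygen next to the migrating carbon would stabilise the radical character developing there, and that the allyl unit would spread the unpaired density over its two ends. The methyl group was expected to matter hardly at all on balance. For the geometry, the forecaster pictured a diradical-like saddle point in which the breaking bond should be stretched beyond a single bond. The forming bond was expected to be the longer of the two, since bond making would trail the cleavage. The forecaster judged both distances to be intermediate and the allyl unit about symmetric, so it concluded that the saddle point would be central.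

Now to the optimised structures, geometry to begin with. The reacting atoms form a ring of four atoms at the saddle point. The bond that opens starts with C5-C1 at 1.55 Å at the reactant end of the path, and the saddle point has C5-C1 at 2.03 Å at the transition state. On this distance, the forecast of 2.15 Å for C5-C1 came out 0.12 Å too long, which counts as a hit. The new bond appears there with C9-C5 at 2.22 Å. The forecast of 2.35 Å for C9-C5 came out 0.13 Å too long, which counts as a hit.

To ask how far the bonds have come we need a measure: by bond order is meant the Wiberg bond order in the IAO basis, by charge the IAO charge, at B3LYP-D3(BJ)/def2-SVP. By that measure C5-C1 has made 58% of its change in bond order at the transition state, and C9-C5 has made 28% of its change in bond order. Over both, the two forming and breaking bonds have made 43% of their change in bond order on average. As to where the saddle point lies on the path, the blind forecast that the transition state would be central holds: the saddle point is central.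

The energy remains, and a convention goes with it: barriers are counted from the minimum at the reactant end of the path; unless something else is named they are given in electronic energy, in the gas phase, at ωB97M-V/def2-TZVP//B3LYP-D3(BJ)/def2-SVP. The calculation gives a barrier in electronic energy above the minimum at the reactant end of the path at ωB97M-V/def2-TZVP//B3LYP-D3(BJ)/def2-SVP in the gas phase that comes to 44.7 kcal/mol. For the height of the climb, the blind forecast of 38.0 kcal/mol for the barrier in electronic energy above the minimum at the reactant end of the path at ωB97M-V/def2-TZVP//B3LYP-D3(BJ)/def2-SVP in the gas phase came out 6.7 kcal/mol too low.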